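For the step `C/[N:9]=[N+:5](\C)[N-:6]C(=O)C(F)(F)F.COC(=O)O[CH:2]=[CH2:4]>>COC(=O)O[C@H:2]1[N:9](C)[N:5](C)[N:6](C(=O)C(F)(F)F)[CH2:4]1`, which bonds are made and broken, what stands at the reacting atoms, and what does the kind of calculation do to its barrier? As drawn, from left to right, this step is a 1,3-dipolar cycloaddition of an azimine to an alkene.

Two bonds have to be made, N9-C2 and N6-C4, and no bond breaks. N9-N5 drops to a single bond, and C2-C4 drops to a single bond. The azimine is a neutral chain of three nitrogen atoms. N9, at one end, carries a methyl group and is double-bonded to N5. The middle atom, N5, carries the second methyl group and the formal positive charge. N6, at the other end, carries the formal negative charge and a trifluoroacetyl group, bound through its carbonyl carbon. The alkene is methyl vinyl carbonate. Its C2 carries the carbonate oxygen and one hydrogen, and its C4 is a methylene end with two hydrogens. The drawn connection therefore pairs the methylated end of the chain with the oxygen-bearing carbon, N9 with C2, and the acylated end with the methylene carbon, N6 with C4. The carbonate group and the trifluoroacetyl group stand unchanged on both sides of the arrow.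

New in the product is a saturated five-membered ring of two carbons and three adjacent nitrogens, with no formal charge left on N5 or N6. C2 now bears the carbonate oxygen, one hydrogen and N9, and it is drawn as a stereocentre. N6 now bears C4 beside its trifluoroacetyl group.

Barriers from the complex of the two partners, in electronic energy, in the gas phase, on geometries optimised at B3LYP-D3(BJ)/def2-SVP. Counted from the separated molecules this step's barrier at B3LYP-D3(BJ)/def2-SVP is 1.8 kcal/mol: the two first bind to a complex 11.5 kcal/mol below them, and it is from that complex that the climb to the saddle point starts; so the barriers here count from it. One caution: in a basis of this size each partner borrows the other's basis functions once the two are close, which lowers the complex and the transition state by a few kcal/mol against the separated molecules (basis-set superposition). +4.1 kcal/mol: by so much this step's barrier moves from B3LYP-D3(BJ)/def2-SVP, 13.3 kcal/mol, to ωB97M-V/def2-TZVP, 17.4 kcal/mol. Its class, 186 steps computed alike, has a median of +4.7 kcal/mol for that change, with eight of ten from +2.8 kcal/mol to +6.3 kcal/mol: this step lies inside that span. The barrier at B3LYP-D3(BJ)/def2-SVP with the class's median added came within 1.9 kcal/mol of the barrier at ωB97M-V/def2-TZVP in eight of ten or more of these steps: allow for as much on a next step of the class. This step's own sum, 18.0 kcal/mol, misses its barrier at ωB97M-V/def2-TZVP by 0.6 kcal/mol: within the allowance; taken as it is, the barrier at B3LYP-D3(BJ)/def2-SVP misses that at ωB97M-V/def2-TZVP by 4.1 kcal/mol; this step is itself among the 186 steps counted.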